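Question: starting from the two partners below, how do the bonds change along the path to the five-membered ring, and what does the energy do on the way?

Answer: in the reaction as drawn, `C[N+:1](=[CH2:5])[CH2-:6].FC(F)C[C:2]#[CH:3]>>C[N:1]1[CH2:5][CH:3]=[C:2](CC(F)F)[CH2:6]1`, N1 carries a methyl group and the formal positive charge, and it has two carbon neighbours that react, C5 and C6. C5 is a methylene end doubly bonded to N1. C6 is a methylene end singly bonded to N1, and it bears the formal negative charge. The second partner is a terminal alkyne. C3 carries the terminal hydrogen, and C2 carries a methylene group that leads on to a difluoromethyl group, which puts both fluorine atoms on the carbon two bonds away from C2.

The step drawn here, read from left to right, is a 1,3-dipolar cycloaddition of an azomethine ylide to an alkyne.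

Reading the product from the drawing, two bonds form: C5-C3 and C6-C2. The ring then runs N1, C5, C3, C2, C6 and back to N1, five atoms in all, with the methyl group still on N1. The side chain stays on C2 and the hydrogen stays on C3. C5-N1 drops to a single bond. C3-C2 is triple on the left and double on the right, and N1 has no formal charge on the right. The drawing leaves open where the energy peaks, how high that peak stands, and how the two new bonds relate to each other along the path.

The level is B3LYP-D3(BJ)/def2-SVP in the gas phase, the energies are given in electronic energy and a barrier is counted from the complex of the two partners, unless something else is named. Charges are IAO charges and bond orders are Wiberg bond orders in the IAO basis.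

The two contacts to watch along the path are C5-C3 and C6-C2. Once 2% of the stretch of the path in which the bonds change lies behind, the electronic energy at B3LYP-D3(BJ)/def2-SVP in the gas phase has come to 1.1 kcal/mol above the complex of the two partners; C5-C3 measures 2.79 Å (bond order 0.08), C6-C2 measures 2.79 Å (0.08).

Where does the transition state lie? The transition state comes at 23% of the stretch of the path in which the bonds change.

How high is the barrier? The climb comes out as a 2.0 kcal/mol barrier in electronic energy above the complex of the two partners at B3LYP-D3(BJ)/def2-SVP in the gas phase. Beside it stands a 3.1 kcal/mol barrier in electronic energy above the complex of the two partners at ωB97M-V/def2-TZVP//B3LYP-D3(BJ)/def2-SVP in the gas phase.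

Which of the two forming bonds has come further at the transition state? At the transition state, C5-C3 and C6-C2 are about equally far along. How far have they come on the scale of bond order? The two forming bonds have made 16% of their change in bond order at the transition state, on average: by that measure (under 40% early, over 60% late) it is early; where it lies on the way, in per cent of the stretch, is another measure.

Read C5-C3 and C6-C2 once more. Once 25% of the stretch of the path in which the bonds change lies behind, the electronic energy at B3LYP-D3(BJ)/def2-SVP in the gas phase has come to 2.0 kcal/mol above the complex of the two partners; C5-C3 measures 2.52 Å (bond order 0.21), C6-C2 measures 2.52 Å (0.20). The point at 25% of that stretch is not the path's end: its energy stands 83.5 kcal/mol above the minimum at the product end of the path. The step as drawn has a reaction energy of -81.5 kcal/mol in electronic energy between the minima at the two ends of the path at B3LYP-D3(BJ)/def2-SVP in the gas phase.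

Do C5-C3 and C6-C2 change together or one after the other? Along the path C5-C3 and C6-C2 change together. Where does each reach half of its change? C5-C3 reaches half of its change at 50% of the stretch of the path in which the bonds change, and C6-C2 reaches half of its change at 51% of that stretch.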